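As drawn, `Fc1ccccc1[C:8]#[N+:7][O-:5]` carries a linear carbon-nitrogen-oxygen unit: C8 is triply bonded to the positively charged N7, which holds the negatively charged O5. C8 is attached to a benzene ring that has a fluorine on the neighbouring ring carbon. Its partner, `O=C[C:9](Cl)=[CH2:4]`, is an alkene in which C4 is an unsubstituted methylene end, while C9 bears both a chlorine and an aldehyde group. The product `O=C[C@:9]1(Cl)[O:5][N:7]=[C:8](c2ccccc2F)[CH2:4]1` contains a ring of five atoms, O5, N7, C8, C4 and C9. Two bonds form: C8-C4 is a new bond, and O5-C9 is a new bond as well. C8-N7 drops to a double bond and C4-C9 drops to a single bond. C9 becomes a stereocentre that holds chlorine, the aldehyde group, O5 and C4. The calculation locates a saddle point in which the reacting atoms form a ring of five atoms, with the aldehyde's carbonyl group s-cis to the reacting C4-C9 double bond.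

How high is the barrier of this step, and from which starting point is it counted? What does a change of level do to it on unchanged geometries? What does a continuum of solvent do? A convention comes before any answer: unless something else is named, an energy here is an electronic energy at ωB97M-V/def2-TZVP on geometries from B3LYP-D3(BJ)/def2-SVP in the gas phase, and a barrier is counted from the separated molecules.

Under that convention the computed result is a 10.6 kcal/mol barrier in electronic energy above the separated molecules at ωB97M-V/def2-TZVP//B3LYP-D3(BJ)/def2-SVP in the gas phase. The two partners also form a complex ahead of the saddle point, and counting from there the same saddle point carries a 17.4 kcal/mol barrier in electronic energy above the complex of the two partners at ωB97M-V/def2-TZVP//B3LYP-D3(BJ)/def2-SVP in the gas phase. At the level of the geometries themselves, counted from the complex of the two partners the barrier in electronic energy at B3LYP-D3(BJ)/def2-SVP in the gas phase is 8.9 kcal/mol higher than counted from the separated molecules. One caution: in a basis of this size each partner borrows the other's basis functions once the two are close, which lowers the complex and the transition state by a few kcal/mol against the separated molecules (basis-set superposition).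

The next variable is the level. In the calculation, with the saddle point and the minima on both sides kept as optimised at B3LYP-D3(BJ)/def2-SVP, the barrier in electronic energy above the separated molecules in the gas phase comes to 5.2 kcal/mol at B3LYP-D3(BJ)/def2-SVP, 5.2 kcal/mol at PBE0-D3(BJ)/def2-SVP, 10.9 kcal/mol at ωB97X-D/6-311+G(d,p), 12.4 kcal/mol at ωB97X-D/def2-TZVP and 10.6 kcal/mol at ωB97M-V/def2-TZVP. Each of these can be set against the level of the geometry. For the other double-zeta treatment, in electronic energy in the gas phase, the change from B3LYP-D3(BJ)/def2-SVP to PBE0-D3(BJ)/def2-SVP//B3LYP-D3(BJ)/def2-SVP moves the barrier, counted from the separated molecules, by 0.1 kcal/mol, which counts as about the same. For the first of the range-separated entries, in electronic energy in the gas phase, the change from B3LYP-D3(BJ)/def2-SVP to ωB97X-D/6-311+G(d,p)//B3LYP-D3(BJ)/def2-SVP raises the barrier, counted from the separated molecules, by 5.7 kcal/mol. With the triple-zeta basis, in electronic energy in the gas phase, the change from B3LYP-D3(BJ)/def2-SVP to ωB97X-D/def2-TZVP//B3LYP-D3(BJ)/def2-SVP raises the barrier, counted from the separated molecules, by 7.3 kcal/mol.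

The medium comes last, in two solvents and two continuum models. For toluene, going from the gas phase to a conductor-like polarizable continuum model of toluene at B3LYP-D3(BJ)/def2-SVP, in electronic energy, moves the barrier, counted from the separated molecules, by 0.3 kcal/mol, which counts as about the same. In the second model of the same solvent, going from the gas phase to the SMD (solvation model based on density) continuum model of toluene at B3LYP-D3(BJ)/def2-SVP, in electronic energy, moves the barrier, counted from the separated molecules, by 0.4 kcal/mol, which counts as about the same. For acetonitrile, going from the gas phase to a conductor-like polarizable continuum model of acetonitrile at B3LYP-D3(BJ)/def2-SVP, in electronic energy, moves the barrier, counted from the separated molecules, by 0.5 kcal/mol, which counts as about the same. Finally, going from the gas phase to the SMD (solvation model based on density) continuum model of acetonitrile at B3LYP-D3(BJ)/def2-SVP, in electronic energy, moves the barrier, counted from the separated molecules, by 0.2 kcal/mol, which counts as about the same.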